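The rings of this molecule, `[CH3:1][c:2]1ccc[c:5]([F:7])[c:3]1-[c:6]1[n:4]2c(n[n:8]1)cc(c(n2[CH3:9])=O)-c1cc(C(NC2CC2)=O)ccc1C`, start from a fused pair: a five-membered triazole ring holding N4, C6 and N8, and a six-membered ring that shares N4 and its carbon neighbour with the triazole. The six-membered ring carries a carbonyl group and, bonded to N4, a second nitrogen with a methyl group, which holds H9. Two benzene rings hang on this pair by single bonds. One sits on the six-membered ring and bears a methyl group and a cyclopropyl amide. The other joins C6 through C3-C6, and this is the bond that turns, with the ring of C3 swinging against the fused pair. No bond forms or breaks: this is a biaryl-type turn through the plane. Next to the axis, C5 bears a fluorine, C2 bears a methyl group, N8 is bare and N4 belongs to a fused ring. The origin of coordinates and energies is the neural network potential OrbMol v2.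

The drawing leaves several questions open. Which edge of the ring of C3 passes which neighbour of C6? How far from alignment do the rings stand at each point? Which contacts bound the passage? Do the bond and the angle at C6 give way? How tall is the barrier, and which end lies lower?

At the transition state C2 faces N8 and C5 faces N4. At the saddle point the twist of one ring against the other comes to 18°; it is about 60° at the start and about 80° at the end. The torsion C2-C3-C6-N4 is 157° at the saddle point. On the edge where C2 faces N8, the closest contact at the transition state is H1···N8 at 2.44 Å. Where C5 passes N4, the nearest approach is F7···H9 at 2.26 Å. The angle C3-C6-N8 is 124° at the start, 120° at the saddle and 125° at the end. C3-C6 reads 1.49 Å in the transition structure, against 1.47 Å at the start and 1.47 Å at the end. The potential stands in for ωB97M-V in def2-TZVPD. The energies of the passage remain to be read. The zero is the starting minimum, with gas-phase electronic energy. The turn takes a climb of 17.1 kcal/mol to the saddle point. The path began from one starting conformer. End minus start is 0.9 kcal/mol, too little to call one the lower. The turn about C3-C6 has two ways through. Only this passage was computed, not the one that brings C2 past N4.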